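What sits on the reacting atoms? In `CO[c:8]1[cH:9][cH:7]o[cH:2]1` the methoxy group stands on C8, right next to C2, and C2 and C7 are the two ring carbons bonded to the ring oxygen. In `COC(=O)C[CH:3]=[O:5]` the aldehyde carbon C3 carries a methylene that leads on to the ester group, and O5 is the aldehyde oxygen. The reaction as drawn is `CO[c:8]1[cH:9][cH:7]o[cH:2]1.COC(=O)C[CH:3]=[O:5]>>COC(=O)C[C@H:3]1[C@@H:7]2O[C@@H:2]([C:8](OC)=[CH:9]2)[O:5]1`. As drawn, from left to right, this step is a hetero-Diels-Alder reaction of a diene with a heterodienophile. C7-C3 and C2-O5 are the two new bonds, C3-O5 drops to a single bond and C9-C8 rises to a double bond. At the transition state the reacting atoms form a ring of six atoms, in an endo arrangement.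

What should such a step cost? The forecaster reasoned that the methoxy group would enrich the diene in electrons. It reasoned that the ester group would make C3 more electrophilic. Against this, the furan would have to give up its ring stabilization. The forecaster judged that a carbonyl pi bond would be a poor partner beside an alkene. The forecaster expected a barrier above that of a normal all-carbon reaction of a simple diene, and it thought the pairing of the substituents would temper that barrier somewhat. For the reaction energy, one would expect a gain from turning two pi bonds into two sigma bonds. The forecaster reasoned that the lost furan stabilization and the bridged product would eat into that gain. The products should lie a little below the separated molecules.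

What has to be fixed before any number means anything? The scale does. What follows is electronic energy at ωB97M-V/def2-TZVP on geometries from B3LYP-D3(BJ)/def2-SVP in the gas phase, with each barrier counted from the separated molecules, wherever nothing else is named. The saddle point stands at a barrier of 20.8 kcal/mol above the separated molecules, in electronic energy at ωB97M-V/def2-TZVP//B3LYP-D3(BJ)/def2-SVP in the gas phase. The blind forecast of 27.0 kcal/mol for the barrier in electronic energy above the separated molecules at ωB97M-V/def2-TZVP//B3LYP-D3(BJ)/def2-SVP in the gas phase came out 6.2 kcal/mol too high.

Is that bare figure the barrier one needs, though? Zero-point vibration comes first, and with it the step shows a barrier of 23.1 kcal/mol above the separated molecules, in electronic energy with zero-point energy at ωB97M-V/def2-TZVP//B3LYP-D3(BJ)/def2-SVP in the gas phase. The enthalpy of activation is the heat content of the saddle point minus that of the separated molecules, with vibrational and thermal energy counted beside the electronic energy. That quantity appears as a barrier of 22.0 kcal/mol above the separated molecules, in enthalpy at ωB97M-V/def2-TZVP//B3LYP-D3(BJ)/def2-SVP in the gas phase. Free energy brings a barrier of 37.6 kcal/mol above the separated molecules, in free energy (harmonic, 1 atm) at ωB97M-V/def2-TZVP//B3LYP-D3(BJ)/def2-SVP in the gas phase. Treating the low modes differently brings a barrier of 37.8 kcal/mol above the separated molecules, in free energy (low modes after Grimme, 1 atm) at ωB97M-V/def2-TZVP//B3LYP-D3(BJ)/def2-SVP in the gas phase. A change of standard state leads to a barrier of 35.7 kcal/mol above the separated molecules, in free energy (harmonic, 1 M) at ωB97M-V/def2-TZVP//B3LYP-D3(BJ)/def2-SVP in the gas phase. With both changes in place, the step stands at a barrier of 35.9 kcal/mol above the separated molecules, in free energy (low modes after Grimme, 1 M) at ωB97M-V/def2-TZVP//B3LYP-D3(BJ)/def2-SVP in the gas phase.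

What happens to the electronic barrier when only the method changes? Keeping the structures of the saddle point and of the minima on both sides as B3LYP-D3(BJ)/def2-SVP gave them, the barrier in electronic energy above the separated molecules in the gas phase is 16.9 kcal/mol at B3LYP-D3(BJ)/def2-SVP, 15.8 kcal/mol at B3LYP-D3(BJ)/6-31G(d), 17.9 kcal/mol at M06-2X/6-31G(d), 17.9 kcal/mol at PBE0-D3(BJ)/def2-TZVP and 20.8 kcal/mol at ωB97M-V/def2-TZVP. For the change of basis set alone, from B3LYP-D3(BJ)/def2-SVP to B3LYP-D3(BJ)/6-31G(d)//B3LYP-D3(BJ)/def2-SVP the barrier, counted from the separated molecules, falls by 1.1 kcal/mol; both barriers are in electronic energy in the gas phase.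

Where does the step lead? The step ends with a reaction energy of -4.0 kcal/mol between the separate, relaxed molecules of the two sides, in electronic energy at ωB97M-V/def2-TZVP//B3LYP-D3(BJ)/def2-SVP in the gas phase. The blind forecast of -5.0 kcal/mol for the reaction energy in electronic energy between the separate, relaxed molecules of the two sides at ωB97M-V/def2-TZVP//B3LYP-D3(BJ)/def2-SVP in the gas phase came out 1.0 kcal/mol too low, which counts as a hit. The path has a reaction energy of -0.6 kcal/mol between the minima at the two ends of the path, in electronic energy at ωB97M-V/def2-TZVP//B3LYP-D3(BJ)/def2-SVP in the gas phase. It also carries a reaction energy of 6.3 kcal/mol between the minima at the two ends of the path, in electronic energy at B3LYP-D3(BJ)/def2-SVP in the gas phase.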